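`C1CCN(S(=[O:4])(=O)[C@@H:5]1[C:6]([NH:2][c:1]1[cH:3]cc(c(c1)F)Oc1c(c(ncc1)N)Cl)=[O:7])c1ccccc1`

Begin at the bond that turns, C6-N2, in this molecule: `C1CCN(S(=[O:4])(=O)[C@@H:5]1[C:6]([NH:2][c:1]1[cH:3]cc(c(c1)F)Oc1c(c(ncc1)N)Cl)=[O:7])c1ccccc1`. N2 carries the aryl ring through C1 and the hydrogen H2, while C6 carries O7 and, through C5, the sulfur-containing ring with its sulfonyl oxygen O4. The motion is a rotation around the carbon-nitrogen bond of an N-aryl amide. What changes places? C1 and H2 trade places: C1 is on the side of O7 in the form it leaves, H2 in the form it reaches. Energies and coordinates stem from the neural network potential OrbMol v2.

The forecaster saw the structures, the kind of step and a remark on the starting form, and no number. It took C6-N2 for a partial double bond, with the lone pair on N2 feeding the carbonyl. It read the start as the usual secondary anilide, well stabilised by the hydrogen on C3 touching O7 and by H2 reaching O4. Turning the axis, it reasoned, would remove the overlap between lone pair and carbonyl, and the aryl ring already competed for that lone pair, which would lower the barrier against an alkyl amide. The electron-withdrawing sulfonyl group would push the other way a little, and the lost contact to O4 would add some cost. At the end it placed H2 beside O7 and the aryl ring against the crowded sulfonyl ring, with both contacts gone and the aryl ring turned out of the amide plane, and it judged that form clearly uphill. At the saddle it saw the axis stretching towards a single bond to a pyramidal nitrogen.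

What did the calculation find? C6-N2 goes from 1.35 Å in the form it leaves to 1.44 Å in the transition structure and to 1.36 Å in the form it reaches. At the saddle point the dihedral angle O7-C6-N2-H2 comes to 121°; it is about 175° in the form it leaves and about 5° in the form it reaches. In the form it leaves the torsion O7-C6-N2-C1 is about 15°, at the saddle point -115°, in the form it reaches about 175°. At the saddle point both groups on N2 lean away from O7, one on each face of the carbonyl plane. The total of the bond angles around N2 moves from 357° through about 335° in the transition structure to 359°. C6-O7 reads 1.20 Å in the transition structure, against 1.22 Å in the form it leaves and 1.22 Å in the form it reaches. The distance H2···O4 runs from 1.9 Å through 2.1 Å at the transition state to 3.9 Å. C1-N2 turns as well on the way, and C6-C5 turns as well on the way. In the form it leaves the twist about C1-N2 (zero when flat) is about 20°, at the saddle point about 50°, in the form it reaches about 85°.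

How tall is the step? Counting starts at the starting minimum, in gas-phase electronic energy. The path climbs over a barrier of 19.7 kcal/mol. One initial conformer stands behind the barrier. The step ends 6.9 kcal/mol above its start, and that leaves a barrier of 12.8 kcal/mol for the way back. OrbMol v2 was fitted to ωB97M-V/def2-TZVPD.

How did the forecast fare? The guess of 16.5 kcal/mol for the barrier came out 3.2 kcal/mol too low. For end minus start the guess was 5.0 kcal/mol, 1.9 kcal/mol too low. On the axis at the transition state the forecaster said 1.43 Å, which is 0.01 Å too short. Just one of the two paths over the top was calculated.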